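Student: How close can someone get to the transition state of this cycloaddition from the drawn structures alone?

Let us take one attempt and go through it. The forecaster could see the two reactants, the product, the list of bonds that change and the method that was to be used. It could see no energy, no length and no bond order from the calculation. The reaction as drawn is `CO[C:3]([CH:7]=[CH2:4])=[CH2:1].O=C[C:2](Cl)=[CH2:9]>>CO[C:3]1=[CH:7][CH2:4][C@:2](Cl)(C=O)[CH2:9][CH2:1]1`. To name the molecules, partner A is `[CH2:4]=[CH:7][C:3](=[CH2:1])OC`, which bears C1, C3, C4 and C7, and partner B is `[CH2:9]=[C:2](Cl)C=O`, which bears C2 and C9. The drawing tells us what has to happen. C1-C9 forms and C4-C2 forms, and a six-membered carbon ring results. C7-C3 rises to a double bond, while C4-C7, C3-C1 and C2-C9 each drop to a single bond. The methoxy group stands on C3, next to C1. The chlorine and the formyl group both stand on C2, which ends up with four carbon or chlorine neighbours and no hydrogen.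

Now the reasoning. The forecaster reasoned that the methoxy group would push electron density into its molecule and would put the largest frontier-orbital weight on C1. It reasoned that the formyl group and the chlorine would pull density away from C2, so that C9 should carry the largest weight of the empty frontier orbital. The forecaster concluded that the contact between C1 and C9 should develop ahead of the one between C4 and C2. It thought that C2 should also be slowed by carrying two substituents. For the distances, the forecaster expected C1-C9 to be the closer contact and C4-C2 to be clearly the more open one. With both molecules activated toward each other, the forecaster expected an electronic barrier of no great height. The forecaster argued that one bond partly made and the other scarcely started should place the saddle point early.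

Then the calculation, starting with geometry. At the saddle point the reacting atoms form a ring of six, in the exo arrangement. The optimised structure has C1-C9 measuring 2.04 Å at the transition state. On this contact, the forecast of 2.12 Å for C1-C9 is 0.08 Å longer than the calculated value and counts as a hit. The other closing pair of atoms is found with C4-C2 measuring 2.84 Å. The forecast of 2.62 Å for C4-C2 is 0.22 Å shorter than the calculated value. For scale, the finished ring shows C4-C2 measuring 1.53 Å at the product end of the path and C1-C9 measuring 1.53 Å.

How far has the bonding come at that point? A word on definitions is needed here: the charges are IAO charges and the bond orders are of Wiberg's kind, in the IAO basis, at B3LYP-D3(BJ)/def2-SVP. By that count C1-C9 has made 46% of its change in bond order at the transition state, and C4-C2 has made 12% of its change in bond order. Within the two molecules, the calculation finds a bond order of 1.37 for C3-C1 and a bond order of 1.42 for C2-C9. Charge has moved between the molecules as well: partner A has given up 0.23 e of charge at the transition state. Averaged over the new bonds, the two forming bonds have made 29% of their change in bond order on average at the transition state. Regarding the place of the saddle point on the path, the blind forecast that the transition state would be early holds: the transition state is early.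

The energy is left. A convention comes with it: unless something else is named, an energy here is an electronic energy at PBE0-D3(BJ)/def2-SVP on geometries from B3LYP-D3(BJ)/def2-SVP in the gas phase, and a barrier is counted from the separated molecules. The product side comes out with a reaction energy of -58.6 kcal/mol in electronic energy between the separate, relaxed molecules of the two sides at PBE0-D3(BJ)/def2-SVP//B3LYP-D3(BJ)/def2-SVP in the gas phase. Other functionals were tried on the same geometry, for instance a 14.4 kcal/mol barrier in electronic energy above the separated molecules at M06-2X/def2-TZVP//B3LYP-D3(BJ)/def2-SVP in the gas phase. The climb that was asked for is a 5.7 kcal/mol barrier in electronic energy above the separated molecules at PBE0-D3(BJ)/def2-SVP//B3LYP-D3(BJ)/def2-SVP in the gas phase. Here the blind forecast of 11.0 kcal/mol for the barrier in electronic energy above the separated molecules at PBE0-D3(BJ)/def2-SVP//B3LYP-D3(BJ)/def2-SVP in the gas phase lies 5.3 kcal/mol over the calculated value. With the geometries unchanged, a better level, ωB97M-V/def2-TZVP, gives this step a barrier of 15.7 kcal/mol and a reaction energy of -49.3 kcal/mol.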